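Let us start with what stands on the board. One partner is `CC(=O)[C:2]#[N+:6][O-:9]`, a nitrile oxide: C2 carries an acetyl group on one side and the triple bond to N6 on the other, and N6 bears the formal positive charge next to the negative O9. The other partner is `[CH2:7]=[CH:5]NC(C)=O`: C5 of the alkene carries the acetamido nitrogen, and C7 is the unsubstituted methylene end. In the product `CC(=O)N[C@H:5]1[CH2:7][O:9][N:6]=[C:2]1C(C)=O` we see a ring of five atoms. C2-C5 forms and O9-C7 forms. C2-N6 drops to a double bond, and C5-C7 drops to a single bond. So the acetyl group and the acetamido group end up on neighbouring ring carbons.

What would we say about the height of the climb with no computer at hand? The forecaster reasoned that the acetyl group pulls density out of the dipole while the acetamido nitrogen pushes density into the alkene, and it reasoned that this pairing should ease the addition compared with a plain alkene. The forecaster argued that the dipole carbon would rather bind the methylene end, so that the orientation drawn here should be the electronically poorer one. It also expected a cost from placing the two substituents side by side. The forecaster concluded that the push and pull between the partners should keep that penalty within bounds. For the energy released, the forecaster reasoned that a carbon-carbon pi bond and the pi system of the dipole are traded for two sigma bonds in a comfortable ring, and it expected a strongly downhill step.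

Before we write any energy on the board, the convention: barriers are counted from the complex of the two partners; unless something else is named they are given in electronic energy, in the gas phase, at ωB97M-V/def2-TZVP//B3LYP-D3(BJ)/def2-SVP. For this saddle point, with its ring of five reacting atoms, we get a barrier of 23.5 kcal/mol in electronic energy above the complex of the two partners at ωB97M-V/def2-TZVP//B3LYP-D3(BJ)/def2-SVP in the gas phase. The blind forecast of 14.0 kcal/mol for the barrier in electronic energy above the complex of the two partners at ωB97M-V/def2-TZVP//B3LYP-D3(BJ)/def2-SVP in the gas phase came out 9.5 kcal/mol too low. Across the whole step the calculation finds a reaction energy in electronic energy between the minima at the two ends of the path at ωB97M-V/def2-TZVP//B3LYP-D3(BJ)/def2-SVP in the gas phase that comes to -36.4 kcal/mol. On that energy balance, the blind forecast of -46.0 kcal/mol for the reaction energy in electronic energy between the minima at the two ends of the path at ωB97M-V/def2-TZVP//B3LYP-D3(BJ)/def2-SVP in the gas phase came out 9.6 kcal/mol too low.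

Now we keep the geometries and change only the level: the barrier in electronic energy above the complex of the two partners in the gas phase, always with the saddle point and the minima on both sides as optimised at B3LYP-D3(BJ)/def2-SVP, comes to 20.8 kcal/mol at B3LYP-D3(BJ)/def2-SVP, 18.5 kcal/mol at B3LYP-D3(BJ)/6-31G(d), 25.3 kcal/mol at M06-2X/6-311+G(d,p), 24.1 kcal/mol at M06-2X/6-31G(d) and 23.5 kcal/mol at ωB97M-V/def2-TZVP. Measured from the geometry's own level, set against B3LYP-D3(BJ)/def2-SVP, B3LYP-D3(BJ)/6-31G(d)//B3LYP-D3(BJ)/def2-SVP lowers the barrier, counted from the complex of the two partners, by 2.3 kcal/mol, both in electronic energy in the gas phase. For the next functional, set against B3LYP-D3(BJ)/def2-SVP, M06-2X/6-31G(d)//B3LYP-D3(BJ)/def2-SVP raises the barrier, counted from the complex of the two partners, by 3.3 kcal/mol, both in electronic energy in the gas phase. With its other basis, set against B3LYP-D3(BJ)/def2-SVP, M06-2X/6-311+G(d,p)//B3LYP-D3(BJ)/def2-SVP raises the barrier, counted from the complex of the two partners, by 4.4 kcal/mol, both in electronic energy in the gas phase.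

The medium comes at the end. For acetonitrile, going from the gas phase to a conductor-like polarizable continuum model of acetonitrile at B3LYP-D3(BJ)/def2-SVP, in electronic energy, lowers the barrier, counted from the complex of the two partners, by 2.2 kcal/mol, and going from the gas phase to the SMD (solvation model based on density) continuum model of acetonitrile at B3LYP-D3(BJ)/def2-SVP, in electronic energy, lowers the barrier, counted from the complex of the two partners, by 2.0 kcal/mol. For toluene, going from the gas phase to a conductor-like polarizable continuum model of toluene at B3LYP-D3(BJ)/def2-SVP, in electronic energy, lowers the barrier, counted from the complex of the two partners, by 1.1 kcal/mol, and going from the gas phase to the SMD (solvation model based on density) continuum model of toluene at B3LYP-D3(BJ)/def2-SVP, in electronic energy, moves the barrier, counted from the complex of the two partners, by 0.8 kcal/mol, which counts as about the same.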